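Start with what sits around the reacting atoms. The alkene `FC(F)(F)[C:4]1=[CH:1]CCC1` has its double bond between C4 and C1, inside a five-membered ring. C4 carries the trifluoromethyl group and one ring methylene, and C1 carries a single hydrogen and the other ring methylene. The partner `[CH:7]#[N+:2][CH2-:8]` is a chain of three heavy atoms. C7, with one hydrogen, is triple-bonded to N2, which bears the formal positive charge, and N2 is joined to C8, a methylene end with the formal negative charge.

Which end of the chain meets which alkene carbon? On path 1, C7-C4 and C8-C1 form: `[CH:7]#[N+:2][CH2-:8].FC(F)(F)[C:4]1=[CH:1]CCC1>>FC(F)(F)[C@@:4]12CCC[C@@H:1]1[CH2:8][N:2]=[CH:7]2`. On path 2, C7-C1 and C8-C4 form: `[CH:7]#[N+:2][CH2-:8].FC(F)(F)[C:4]1=[CH:1]CCC1>>FC(F)(F)[C@:4]12CCC[C@H:1]1[CH:7]=[N:2][CH2:8]2`. Two bonds form on each path. On each path the double bond between C4 and C1 drops to a single bond, and the triple bond between C7 and N2 drops to a double bond. The products are `FC(F)(F)[C@:4]12[CH:7]=[N:2][CH2:8][C@H:1]1CCC2` and `FC(F)(F)[C@:4]12CCC[C@H:1]1[CH:7]=[N:2][CH2:8]2`. In the product of path 1, C4 is bonded to C7, and in that of path 2, C4 is bonded to C8.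

Which fork should carry the lower barrier, judged from the structures alone? The forecaster reasoned that the three-atom partner would be a nucleophilic dipole with its filled frontier orbital concentrated on C8, a placement that is probably mistaken, since in a nitrile ylide that orbital is usually larger on the nitrile carbon, here C7. The forecaster thought that the trifluoromethyl group would pull density from the double bond and leave the empty orbital of the alkene larger at C1. From those premises it reasoned that the best orbital match would pair C8 with C1 and C7 with C4. The forecaster argued that the slim C7 end should be the one to approach C4. It judged that path 2 would be disfavoured on both counts. The forecaster expected that path 1 would have the lower barrier.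

What follows is electronic energy at ωB97M-V/def2-TZVP on geometries from B3LYP-D3(BJ)/def2-SVP in the gas phase, with each barrier counted from the separated molecules, wherever nothing else is named. The blind forecast that path 1 would have the lower barrier does not hold: the barrier in electronic energy above the separated molecules at ωB97M-V/def2-TZVP//B3LYP-D3(BJ)/def2-SVP in the gas phase on path 2, 4.5 kcal/mol, and that on path 1, 5.1 kcal/mol, are about the same.

How far have the new bonds come at the two transition states? The bond orders are of Wiberg's kind, in the IAO basis and the charges are IAO charges, at B3LYP-D3(BJ)/def2-SVP. The transition state is early in both paths.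

Take path 1, which pairs C7 with C4 and C8 with C1. C8-C1 at the transition state of path 1, 2.49 Å, is longer than C7-C4, 2.43 Å. C8-C1 and C7-C4 are about equally far along at the transition state of path 1.

Path 2 pairs the ends the other way round. C8-C4 at the transition state of path 2, 2.55 Å, is longer than C7-C1, 2.37 Å.

Now the gap between the two barriers. The barrier in electronic energy above the separated molecules at ωB97M-V/def2-TZVP//B3LYP-D3(BJ)/def2-SVP in the gas phase of path 1 and that of path 2 lie 0.6 kcal/mol apart, which counts as about the same. Path 2 and path 1 lie too close to name a winner.

What do the charges show at the two transition states? The two ends of the three-atom partner come up for comparison here: the two paths are about the same in the charge on C7 and the charge on C8, all at the transition state. The alkene carbons are the next question. The calculation finds C4 with a charge of -0.07 e at the transition state of path 1 and C1 with a charge of -0.16 e. Beside these stand C4 with a charge of -0.11 e at the transition state of path 2 and C1 with a charge of -0.12 e.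

What remains is the energy of the two products, each a ring fused onto the original ring. The reaction energy in electronic energy between the separate, relaxed molecules of the two sides at ωB97M-V/def2-TZVP//B3LYP-D3(BJ)/def2-SVP in the gas phase on path 2, -79.8 kcal/mol, is lower than that on path 1, -78.6 kcal/mol.

The barriers also have a second reading, in which the barrier in electronic energy above the separated molecules at B3LYP-D3(BJ)/def2-SVP in the gas phase on path 2, 1.2 kcal/mol, and that on path 1, 2.0 kcal/mol, are about the same.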